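`C[C:9](=[CH2:8])[C:7](F)=[CH2:1].CCC[CH:6]=[O:4]`

Six atoms make the ring in which the bonds change: C1, C7, C9, C8, C6 and O4. I write the step down as drawn: `C[C:9](=[CH2:8])[C:7](F)=[CH2:1].CCC[CH:6]=[O:4]>>CCC[C@@H:6]1[CH2:8][C:9](C)=[C:7](F)[CH2:1][O:4]1`. As drawn, from left to right, this step is a hetero-Diels-Alder reaction of a diene with a heterodienophile. Now I read the partners. The four carbons C1, C7, C9 and C8 come from `[CH2:8]=[C:9](C)[C:7](=[CH2:1])F`, and C6 and O4 come from `CCC[CH:6]=[O:4]`. C1 and C8 are the two methylene ends. C7 carries the fluorine and C9 carries the methyl group. C6 carries the propyl group and is double-bonded to O4. Two bonds form: C8-C6 and C1-O4. C9-C7 rises to a double bond. C8-C9 drops to a single bond, C7-C1 drops to a single bond, and C6-O4 drops to a single bond. The transition state is endo, with the propyl group as the reference.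

That settles the drawing. Now the energy. How high is the barrier? From which zero do I count it? Which level gives which number? Does a solvent continuum move it? I take these questions in order.

I commit to one convention: unless something else is named, barriers are counted from the separated molecules and given in electronic energy, in the gas phase, at ωB97M-V/def2-TZVP//B3LYP-D3(BJ)/def2-SVP. The step faces a barrier of 28.8 kcal/mol at ωB97M-V/def2-TZVP//B3LYP-D3(BJ)/def2-SVP in the gas phase, in electronic energy, above the separated molecules.

Now the starting point. The separated molecules are one zero. The complex of the two partners, the minimum at the reactant end of the path, is another. Taking that minimum as the start, I get a barrier of 29.8 kcal/mol at ωB97M-V/def2-TZVP//B3LYP-D3(BJ)/def2-SVP in the gas phase, in electronic energy, above the complex of the two partners. How far apart do the two zeros lie? Counted from the complex of the two partners the barrier in electronic energy at B3LYP-D3(BJ)/def2-SVP in the gas phase is 2.2 kcal/mol higher than counted from the separated molecules. One caution: in a basis of this size each partner borrows the other's basis functions once the two are close, which lowers the complex and the transition state by a few kcal/mol against the separated molecules (basis-set superposition).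

I leave the zero there and turn to the method. What does each functional make of this one saddle point? Keeping the structures of the saddle point and of the minima on both sides as B3LYP-D3(BJ)/def2-SVP gave them, the barrier in electronic energy above the separated molecules in the gas phase is 23.4 kcal/mol at B3LYP-D3(BJ)/def2-SVP, 27.9 kcal/mol at M06-2X/6-311+G(d,p), 27.8 kcal/mol at ωB97X-D/6-311+G(d,p) and 28.8 kcal/mol at ωB97M-V/def2-TZVP. Next I set two of these against the geometry's own level. I take one shift: in electronic energy in the gas phase, the change from B3LYP-D3(BJ)/def2-SVP to M06-2X/6-311+G(d,p)//B3LYP-D3(BJ)/def2-SVP raises the barrier, counted from the separated molecules, by 4.5 kcal/mol. I take the other: in electronic energy in the gas phase, the change from B3LYP-D3(BJ)/def2-SVP to ωB97X-D/6-311+G(d,p)//B3LYP-D3(BJ)/def2-SVP raises the barrier, counted from the separated molecules, by 4.4 kcal/mol.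

One question remains, the medium. I try each continuum in turn. I start with one model: the barrier, counted from the separated molecules, moves by 1.0 kcal/mol on the way from the gas phase into a conductor-like polarizable continuum model of acetonitrile, at B3LYP-D3(BJ)/def2-SVP, in electronic energy: the two values count as about the same. I swap the model: the barrier, counted from the separated molecules, moves by 0.4 kcal/mol on the way from the gas phase into the SMD (solvation model based on density) continuum model of acetonitrile, at B3LYP-D3(BJ)/def2-SVP, in electronic energy: the two values count as about the same. I change the solvent: the barrier, counted from the separated molecules, moves by 0.5 kcal/mol on the way from the gas phase into a conductor-like polarizable continuum model of toluene, at B3LYP-D3(BJ)/def2-SVP, in electronic energy: the two values count as about the same. I swap the model once more: the barrier, counted from the separated molecules, moves by 0.3 kcal/mol on the way from the gas phase into the SMD (solvation model based on density) continuum model of toluene, at B3LYP-D3(BJ)/def2-SVP, in electronic energy: the two values count as about the same.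

Where does the step lead? It ends at `CCC[C@@H:6]1[CH2:8][C:9](C)=[C:7](F)[CH2:1][O:4]1`, a ring that holds O4 and has its double bond between C9 and C7. The path shows a reaction energy of -22.5 kcal/mol at B3LYP-D3(BJ)/def2-SVP in the gas phase, in electronic energy, between the minima at the two ends of the path. It also shows a reaction energy of -23.6 kcal/mol at ωB97M-V/def2-TZVP//B3LYP-D3(BJ)/def2-SVP in the gas phase, in electronic energy, between the minima at the two ends of the path.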